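The reaction as drawn is `O=[C:7]=[CH:5]Cl.CCC[CH:8]=[O:3]>>CCC[C@@H:8]1[C@@H:5](Cl)[C:7](=O)[O:3]1`. In the ketene `O=[C:7]=[CH:5]Cl`, C5 bears a chlorine atom and one hydrogen, and its neighbour C7 bears a terminal oxygen and no hydrogen. In the aldehyde `CCC[CH:8]=[O:3]`, which is butanal, C8 bears one hydrogen and an unbranched propyl chain, and O3 is the carbonyl oxygen, bonded to C8 alone. The chlorine therefore stands on a reacting carbon of the ketene, and the propyl chain stands on the reacting carbon of the aldehyde.

The step drawn here, read from left to right, is a [2+2] cycloaddition of a ketene with a carbonyl compound to a beta-lactone.

Four atoms carry the change: C5 and C7 of the ketene, and C8 and O3 of the aldehyde. Two bonds form. C5-C8 is a new carbon-carbon bond that links the chlorine-bearing carbon to the former aldehyde carbon. C7-O3 is a new carbon-oxygen bond that links the central ketene carbon to the aldehyde oxygen. No bond is marked as breaking outright. C5-C7 drops to a single bond, and C8-O3 drops to a single bond. The oxygen on C7 stays doubly bonded and is the carbonyl oxygen of the product.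

The product is `CCC[C@@H:8]1[C@@H:5](Cl)[C:7](=O)[O:3]1`. Its ring has four atoms: three carbons and one oxygen. Counting neighbours makes the change at each reacting atom plain. C5 goes from three neighbours to four, namely chlorine, hydrogen, C7 and C8. C8 also goes from three neighbours to four, namely the propyl chain, hydrogen, O3 and C5. C7 goes from two neighbours to three, namely the carbonyl oxygen, C5 and O3. O3 goes from one neighbour to two, C7 and C8, and is now the ring oxygen of the lactone. The chlorine and the propyl chain end up on adjacent ring carbons, C5 and C8, each of which also keeps its hydrogen and is drawn with a defined configuration. Every atom of the two reactants is found again in the product, and nothing leaves.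

How far a bond has come means the share that it has made of its change in Wiberg bond order between the path's two ends; energies are electronic, at B3LYP-D3(BJ)/def2-SVP, in the gas phase, counted from the complex of the two partners. 19.5 kcal/mol up to the saddle point, -30.2 kcal/mol from end to end of the path. At the saddle point C5-C8 measures 2.45 Å (bond order 0.26) and C7-O3 measures 1.67 Å (bond order 0.54). The 342 steps of its class, computed alike, have a median of 34% for how far the two forming bonds have come at the saddle point, and eight of ten lie between 29% and 41%; here it is 38% on the mean: this step lies inside that span. Of these steps the half with a reaction energy of -30.7 kcal/mol or under has its saddle points at a median of 32%, the other half at 36%: 4 points apart, the more downhill half the less far along, but step by step the tie is weak (a correlation of +0.33 between reaction energy and progress; under +0.50): in this class the two halves do not part clearly; this step is of the less downhill half. Its class beside two others computed alike, in the order of their median reaction energies; each gives that median and the median of how far the bonds have come at the saddle points: 273 steps of the kind a 1,3-dipolar cycloaddition of a nitrile imine to an alkene: -56.0 kcal/mol, 23%; this step's own class, 342 steps: -30.7 kcal/mol, 34%; 58 steps of the kind a 1,5-electrocyclisation of a vinyldiazo compound to a 3H-pyrazole: -2.4 kcal/mol, 41%. Within 7 points of the median of this step's class: there lie eight of ten or more of its steps, and so much a next step of the class has to allow for. At the more reliable ωB97M-V/def2-TZVP the median reaction energy for the 1,5-electrocyclisation of a vinyldiazo compound to a 3H-pyrazole would be about -9 kcal/mol in place of -2.4 kcal/mol.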